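`C[N-:8][N+:9]#[C:7]C(F)(F)F.Clc1ccc(C[C:4]#[CH:2])cc1`

The forecaster thought first of the trifluoromethyl group. It stands on C7 in the step as drawn, `C[N-:8][N+:9]#[C:7]C(F)(F)F.Clc1ccc(C[C:4]#[CH:2])cc1>>C[n:8]1[n:9][c:7](C(F)(F)F)[c:4](Cc2ccc(Cl)cc2)[cH:2]1`. The step drawn here, read from left to right, is a 1,3-dipolar cycloaddition of a nitrile imine to an alkyne. Partner A is `C[N-:8][N+:9]#[C:7]C(F)(F)F`, which bears C7, N8 and N9, and partner B is `[CH:2]#[C:4]Cc1ccc(Cl)cc1`, which bears C2 and C4. Before anything can be estimated, a sceptic wants the connections straight. C7 carries the trifluoromethyl group, N8 carries a methyl group, and N9 sits between C7 and N8. C4 bears the benzyl group with its chlorine, and C2 bears hydrogen. Two bonds must form, C7-C4 and N8-C2, and a ring of five atoms closes.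

The forecaster reasoned that the trifluoromethyl group would draw electron density out of partner A. It expected partner A to be the electron-poor side and partner B the electron-rich one. What would this pairing of the ends cost? The forecaster judged that C7-C4 would bring the two large groups side by side. It reasoned that this orientation should cost a little more than the opposite one. And which contact would matter most? The forecaster reasoned that bonding at the dipole carbon would be the leading interaction. It expected C7-C4 to be the shorter of the forming bonds at the transition state and N8-C2 the longer. How far along would that point lie? The forecaster pictured a transition state roughly midway between reactants and product.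

The first thing to pin down is the height of the climb. Unless something else is named, barriers are counted from the complex of the two partners and given in electronic energy, in the gas phase, at ωB97M-V/def2-TZVP//B3LYP-D3(BJ)/def2-SVP. On the geometries optimised at B3LYP-D3(BJ)/def2-SVP, the saddle point's and those of the minima on both sides, the barrier in electronic energy above the complex of the two partners in the gas phase comes to 10.4 kcal/mol at B3LYP-D3(BJ)/def2-SVP, 11.6 kcal/mol at B3LYP-D3(BJ)/def2-TZVP, 12.0 kcal/mol at M06-2X/6-31G(d), 10.6 kcal/mol at PBE0-D3(BJ)/def2-TZVP and 12.9 kcal/mol at ωB97M-V/def2-TZVP. The blind forecast of 14.0 kcal/mol for the barrier in electronic energy above the complex of the two partners at ωB97M-V/def2-TZVP//B3LYP-D3(BJ)/def2-SVP in the gas phase proved 1.1 kcal/mol too high, which counts as a hit.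

What is that energy spent on? Deforming the partners has its price, and the electronic distortion energy of partner A at B3LYP-D3(BJ)/def2-SVP in the gas phase, 10.8 kcal/mol, is larger than that of partner B, 6.0 kcal/mol. Between the deformed partners the calculation finds an electronic interaction energy of -14.7 kcal/mol between the two distorted partners at the transition state at B3LYP-D3(BJ)/def2-SVP in the gas phase. The step as a whole carries a reaction energy of -112.1 kcal/mol at ωB97M-V/def2-TZVP//B3LYP-D3(BJ)/def2-SVP in the gas phase, in electronic energy, between the minima at the two ends of the path.

Now the carbon-carbon contact. The saddle point shows C7-C4 measuring 2.39 Å at the transition state. The forecast of 2.20 Å for C7-C4 proved 0.19 Å too short. At the nitrogen end, the optimised structure has N8-C2 measuring 2.36 Å. The forecast of 2.45 Å for N8-C2 proved 0.09 Å too long, which counts as a hit. For scale, the path ends with C7-C4 measuring 1.42 Å at the product end of the path and N8-C2 measuring 1.36 Å.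

Asking how far each bond has come requires a measure. The bond orders are of Wiberg's kind, in the IAO basis and the charges are IAO charges, at B3LYP-D3(BJ)/def2-SVP. The forming bonds carry a C7-C4 bond order of 0.22 at the transition state and an N8-C2 bond order of 0.21. The bonds inherited from the partners carry an N9-N8 bond order of 1.53, a C7-N9 bond order of 2.02 and a C4-C2 bond order of 2.63. Measured against the whole path, C7-C4 has made 17% of its change in bond order, and N8-C2 has made 16% of its change in bond order. The two forming bonds have made 16% of their change in bond order on average. Does one bond run in front of the other? C7-C4 and N8-C2 are about equally far along at the transition state, with a synchronicity of 0.99 at the transition state. Along the path C7-C4 and N8-C2 change together, and the path has a single stage. Where, then, does the saddle point lie between the two ends? The blind forecast that the transition state would be central does not hold: the transition state is early.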